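The acetoxy member: `CC(=O)Oc1ccc([C:7]#[N+:3][S-:8])cc1.CO[CH:1]=[CH2:4]>>CO[C@@H:1]1[C:7](c2ccc(OC(C)=O)cc2)=[N:3][S:8][CH2:4]1`. The formyl member: `O=Cc1ccc([C:7]#[N+:3][S-:8])cc1.CO[CH:1]=[CH2:4]>>CO[C@H:1]1[C:7](c2ccc(C=O)cc2)=[N:3][S:8][CH2:4]1`.

The pair shown is made of two reactions of a single class: each time, from left to right as drawn, a 1,3-dipolar cycloaddition of a nitrile sulfide to an alkene.

One group separates the two members: the substituent para to the nitrile sulfide on the benzene ring is an acetoxy group in the acetoxy member and a formyl group in the formyl member. The acetoxy group is attached to the ring through an oxygen atom, the formyl group through its carbon atom. In both members the left-hand side holds two molecules. One is the aryl nitrile sulfide, an unbranched chain of C7, N3 and S8 attached to the ring at C7, drawn with a triple bond C7-N3, a positive charge on N3 and a negative charge on S8. The other is methoxyethene, in which C1 bears the methoxy group and is joined to the terminal carbon C4 by a double bond. The right-hand side holds one molecule, an uncharged five-membered ring of C1, C7, N3, S8 and C4. Two bonds form, C7-C1 and S8-C4, and no bond is gone entirely. C1-C4 drops to a single bond, and C7-N3, triple on the left-hand side, is drawn double on the right-hand side. The changed group stands on none of these atoms and next to none of them, on either side of either reaction: the benzene ring lies between it and C7.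

Both reaction energies are defined alike: the difference between the separate, relaxed molecules of the two sides, with the left-hand side subtracted; the same structures, those optimised at B3LYP-D3(BJ)/def2-SVP, are used at both levels; gas phase and electronic energy are common to the four reaction energies; lower means further towards the negative; at 1.0 kcal/mol or less apart, two reaction energies are too close to call.

At B3LYP-D3(BJ)/def2-SVP the acetoxy member shows a reaction energy of -39.6 kcal/mol, the formyl member one of -40.6 kcal/mol: too close to call, the difference being 1.0 kcal/mol.

The reaction energies at ωB97M-V/def2-TZVP are -47.2 kcal/mol (the acetoxy member) and -48.8 kcal/mol (the formyl member); the difference comes to 1.6 kcal/mol, and the lower value belongs to the formyl member.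

Subtracting the acetoxy member's reaction energy from the formyl member's gives the energy of a formal exchange: the formyl member's reaction forwards, the acetoxy member's backwards.

On going from B3LYP-D3(BJ)/def2-SVP to ωB97M-V/def2-TZVP the reaction energy of the acetoxy member shifts by -7.6 kcal/mol, the one of the formyl member by -8.2 kcal/mol: the difference goes from -1.0 kcal/mol to -1.6 kcal/mol, a change of 0.6 kcal/mol.

Within the class (1,131 counted pairs from 621 reactions), signs aside, the median is 7.4 kcal/mol for a reaction energy's shift and 0.5 kcal/mol for a difference's change, and 1.1 kcal/mol bounds the change in eight pairs out of ten; a lower member can be named at B3LYP-D3(BJ)/def2-SVP in 879 pairs: at ωB97M-V/def2-TZVP the same member is lower in 798, the other in none, and the call is too close in 81; the pairs counted for the class include this pair.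

Looking ahead to the next pair of this class, the difference at B3LYP-D3(BJ)/def2-SVP serves as the estimate at ωB97M-V/def2-TZVP, to within 1.1 kcal/mol eight times out of ten; in 798 of the 879 ranked pairs the lower member stays the same; a difference changes by 0.5 kcal/mol in the median, a reaction energy on its own shifts by 7.4 kcal/mol: at least twice as much; the 1.1 kcal/mol reflects how the differences scatter, not how accurate either level is.

The rule, applied to this pair, misses by 0.6 kcal/mol, within the 1.1 kcal/mol allowed; and a ranking is possible at ωB97M-V/def2-TZVP (the formyl member lower) but not at B3LYP-D3(BJ)/def2-SVP.

How often such an estimate holds was counted on some computed cases of the class; for further cases it may hold less often.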